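I start at the reactant end: two separate molecules. I write the step down: `CS(=O)(=O)[N:2]=[N+:8]=[N-:7].CC(C)(C)[C:5]#[CH:6]>>CC(C)(C)[c:5]1[n:2](S(C)(=O)=O)[n:8][n:7][cH:6]1`. I name it next.

The step drawn here, read from left to right, is a 1,3-dipolar cycloaddition of an azide to an alkyne.

I read the azide now. Its chain runs N2, N8, N7. N2 carries the methylsulfonyl group through sulfur. N8 carries the formal plus charge. N7 carries the formal minus charge. The alkyne is next. C5 carries the tert-butyl group. C6 carries the hydrogen. C5-C6 is the triple bond.

Now I map the ends onto the drawn product. N2 is bonded to C5 there. N7 is bonded to C6 there. So two bonds form: N2-C5 and N7-C6. The product holds a ring of five atoms: N2, N8, N7, C6 and C5. The chain of three nitrogens stays in that ring. The sulfonyl group stays on N2. The tert-butyl group stays on C5. The hydrogen stays on C6. The formal charges are gone. That is all the drawing gives me. For the rest I need the calculation.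

I fix the terms now. Unless something else is named, barriers are counted from the complex of the two partners and given in electronic energy, in the gas phase, at B3LYP-D3(BJ)/def2-SVP. Bond orders are Wiberg bond orders in the IAO basis and charges are IAO charges.

My eyes go to N7-C6 and N2-C5. 24% of the way along the stretch of the path in which the bonds change, the electronic energy at B3LYP-D3(BJ)/def2-SVP in the gas phase lies 18.5 kcal/mol above the complex of the two partners; N2-C5 measures 2.41 Å (bond order 0.17), N7-C6 measures 2.09 Å (0.31).

Where does the transition state lie? 28% of the stretch of the path in which the bonds change lies before the transition state.

How high does it stand? The calculation gives a barrier of 18.6 kcal/mol in electronic energy above the complex of the two partners at B3LYP-D3(BJ)/def2-SVP in the gas phase. Beside it stands a barrier of 22.7 kcal/mol in electronic energy above the complex of the two partners at ωB97M-V/def2-TZVP//B3LYP-D3(BJ)/def2-SVP in the gas phase.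

How far have the two forming bonds come at that saddle point? At the transition state the two forming bonds stand, on average, at 22% of their change in bond order; under 40% counts as early and over 60% as late, so it is early; the per cent of the stretch measures something else, the place on the way.

Do the two new bonds change together, or one after the other? Along the path N2-C5 lags behind N7-C6. I want a place on the path for each bond. N7-C6 is half changed at 44% of the stretch of the path in which the bonds change. N2-C5 is half changed at 64% of that stretch. I note the shape too. Along the path the bonds change in one stage.

Back to N2-C5 and N7-C6, at a new point. 75% of the way along the stretch of the path in which the bonds change, the electronic energy at B3LYP-D3(BJ)/def2-SVP in the gas phase lies 13.4 kcal/mol below the complex of the two partners; N2-C5 measures 1.86 Å (bond order 0.78), N7-C6 measures 1.42 Å (1.14).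

Still, at 75% of that stretch the path is not yet at its end: the energy there lies 45.9 kcal/mol above the minimum at the product end of the path. The computed step has a reaction energy of -59.3 kcal/mol in electronic energy between the minima at the two ends of the path at B3LYP-D3(BJ)/def2-SVP in the gas phase.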